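Start with the atoms that are going to react. In the ketene `O=[C:2]=[CH:1]F`, C1 carries a fluorine and a hydrogen and is doubly bonded to C2, and C2 is doubly bonded to its oxygen. In the aldehyde `CC(C)(C)[CH:8]=[O:9]`, C8 carries a hydrogen and a tert-butyl group and is doubly bonded to O9. The fluorine stands on a reacting atom of one partner, and the tert-butyl group stands on a reacting atom of the other.

Which bonds change? C1-C8 forms and C2-O9 forms. C1-C2 drops to a single bond, and C8-O9 drops to a single bond. The whole change is `O=[C:2]=[CH:1]F.CC(C)(C)[CH:8]=[O:9]>>CC(C)(C)[C@@H:8]1[C@H:1](F)[C:2](=O)[O:9]1`. The product is a lactone with a four-membered ring. That ring runs C1, C2, O9, C8 and back to C1, with the fluorine on C1 and the tert-butyl group on C8.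

Where do the two paths part? Both change the same bonds, and they go by the names of their products. The cis lactone path ends in `CC(C)(C)[C@H]1OC(=O)[C@H]1F`, and the trans lactone path ends in `CC(C)(C)[C@@H]1OC(=O)[C@H]1F`. In the cis lactone the fluorine and the tert-butyl group stand on the same side of the ring. In the trans lactone they stand on opposite sides.

Which of the two should have the lower barrier? The forecaster pictured the two partners crossed, with O9 reaching for C2 and C8 reaching for C1. It reasoned that the fluorine on C1 would point away from the incoming aldehyde. The forecaster argued that fluorine was larger than hydrogen and that its lone pairs would repel O9. The forecaster thought that this outward fluorine would lead to the cis lactone. The forecaster judged that a cis tert-butyl group should cost little with the ring still open. It also thought that fluorine would add a small electrostatic advantage on the cis approach. The forecaster expected that the cis lactone path would have the lower barrier, and it guessed a value for the gap.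

For what follows, energies are given in electronic energy at ωB97M-V/def2-TZVP//B3LYP-D3(BJ)/def2-SVP in the gas phase, unless something else is named, and a barrier is counted from the separated molecules. The blind forecast that the cis lactone path would have the lower barrier does not hold: the barrier in electronic energy above the separated molecules at ωB97M-V/def2-TZVP//B3LYP-D3(BJ)/def2-SVP in the gas phase on the trans lactone path, 11.0 kcal/mol, is lower than that on the cis lactone path, 13.1 kcal/mol. As to the size of the separation, the blind forecast of 1.5 kcal/mol for the gap by which the cis lactone path would lie below the other, both barriers taken in electronic energy above the separated molecules at ωB97M-V/def2-TZVP//B3LYP-D3(BJ)/def2-SVP in the gas phase, came out 3.6 kcal/mol too large.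

What is the verdict on the two paths? In the calculation, the barrier in electronic energy above the separated molecules at ωB97M-V/def2-TZVP//B3LYP-D3(BJ)/def2-SVP in the gas phase of the trans lactone path lies 2.1 kcal/mol below that of the cis lactone path. The trans lactone path is favoured over the cis lactone path, of the paths computed.

How far have the bonds come at the two transition states? Bond orders are Wiberg bond orders in the IAO basis, at B3LYP-D3(BJ)/def2-SVP. The transition state is early in both paths, and the two paths are about the same in the mean share of their change in bond order that the two forming bonds have made and the share of its change in bond order that C1-C8 has made, all at the transition state.

Where do the two transition states differ? One place is the forming carbon-oxygen bond: the share of its change in bond order that C2-O9 has made at the transition state of the trans lactone path, 40%, is larger than that at the transition state of the cis lactone path, 33%.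

How evenly have the two forming bonds moved? The synchronicity at the transition state of the trans lactone path, 0.74, is smaller than that at the transition state of the cis lactone path, 0.87.

What about the two products? The reaction energy in electronic energy between the separate, relaxed molecules of the two sides at ωB97M-V/def2-TZVP//B3LYP-D3(BJ)/def2-SVP in the gas phase on the cis lactone path, -44.9 kcal/mol, and that on the trans lactone path, -45.4 kcal/mol, are about the same.

The last question is how the two barriers read at the level used for the geometries. There, the barrier in electronic energy above the separated molecules at B3LYP-D3(BJ)/def2-SVP in the gas phase on the trans lactone path, 7.2 kcal/mol, is lower than that on the cis lactone path, 10.1 kcal/mol.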